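`COC(=O)[N-:4][N+:5](C)=[CH2:7].CO[CH:6]=[CH2:2]>>COC(=O)[N:4]1[N:5](C)[CH2:7][C@H:6](OC)[CH2:2]1`

`COC(=O)[N-:4][N+:5](C)=[CH2:7].C[CH:6]=[CH2:2]>>COC(=O)[N:4]1[N:5](C)[CH2:7][C@@H:6](C)[CH2:2]1`

The two reactions shown share their class: either one, taken from left to right as drawn, is a 1,3-dipolar cycloaddition of an azomethine imine to an alkene.

Constant across the methoxy member and the methyl member: the azomethine imine on the left-hand side, with N5 double-bonded to C7, a formal positive charge on N5 and a formal negative charge on N4. Its partner on that side is an alkene, C6 double-bonded to the methylene carbon C2. The right-hand side of each reaction is one molecule built on a five-membered ring with two neighbouring nitrogens. Going round that ring: N4, N5, C7, C6, C2. New on the right are C7-C6, which forms, and N4-C2, which forms too. No atom pair comes apart, but C7-N5 drops to a single bond and C6-C2 drops to a single bond, and the formal charges on N4 and N5 are gone. The one changed group sits on C6, and C6 is itself an atom whose bonds change. In the methoxy member that group is methoxy, joined through its oxygen: on the alkene carbon on the left, on the ring carbon between C7 and C2 on the right. In the methyl member a methyl group takes exactly those places.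

The reaction energies compared are electronic ones, for the gas phase; reaction energies are ranked with their signs, the more negative being the lower, and not ranked at 1.0 kcal/mol or less apart; both reaction energies are defined alike: the difference between the separate, relaxed molecules of the two sides, with the left-hand side subtracted; the four numbers rest on the structures optimised at B3LYP-D3(BJ)/def2-SVP.

For the reaction energy at B3LYP-D3(BJ)/def2-SVP the calculation returns -46.3 kcal/mol for the methoxy member and -49.7 kcal/mol for the methyl member; the methyl member's reaction energy is the lower of the two, by 3.4 kcal/mol.

The methoxy member has a reaction energy of -48.6 kcal/mol at ωB97M-V/def2-TZVP, the methyl member one of -51.6 kcal/mol; the two differ by 3.0 kcal/mol, with the methyl member the lower.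

The difference, the methyl member's reaction energy less the methoxy member's, is what a formal exchange would cost or give: the methyl member's reaction forwards together with the methoxy member's backwards.

The shifts from B3LYP-D3(BJ)/def2-SVP to ωB97M-V/def2-TZVP are -2.3 kcal/mol (the methoxy member) and -1.9 kcal/mol (the methyl member); that takes the difference from -3.4 kcal/mol to -3.0 kcal/mol: a change of 0.4 kcal/mol.

From 303 reactions of this class 288 pairs were formed and counted: signs aside, the median is 2.0 kcal/mol for a reaction energy's shift and 0.5 kcal/mol for a difference's change, and 1.0 kcal/mol bounds the change in eight pairs out of ten; a lower member is named at B3LYP-D3(BJ)/def2-SVP in 200 pairs; at ωB97M-V/def2-TZVP that member stays lower in 180, gives way in none, and the call is too close in 20; the pairs counted for the class include this pair.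

Looking ahead to the next pair of this class, no correction is applied: the difference at B3LYP-D3(BJ)/def2-SVP is taken over at ωB97M-V/def2-TZVP, and eight times out of ten that misses by 1.0 kcal/mol or less; of the 200 ranked pairs the ranking survives in 180; for a single reaction energy the median shift is 2.0 kcal/mol: at least twice a difference's 0.5 kcal/mol; the 1.0 kcal/mol reflects how the differences scatter, not how accurate either level is.

In this pair the difference changes by 0.4 kcal/mol, within the rule's 1.0 kcal/mol; the ranking is the same both times: the methyl member lies lower at B3LYP-D3(BJ)/def2-SVP and at ωB97M-V/def2-TZVP.

How often such an estimate holds was counted on some computed cases of the class; for further cases it may hold less often.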